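At stake in `C/[C:7](=[CH:2]/[CH:3]=[N:9]/CC#N)[O:4][SiH:1](C)C>>C[C:7](/[CH:2]=[CH:3]\[N:9](CC#N)[SiH:1](C)C)=[O:4]` are two bonds: N9-Si1 forms and O4-Si1 breaks. The step drawn here, read from left to right, is a 1,5-shift of a silyl group from oxygen to nitrogen. The reactant is a silyl enol ether that carries an imine: O4 sits on C7, which also bears a methyl group and is double-bonded to C2; C2 is singly bonded to C3, and C3 is double-bonded to N9. The cyanomethyl group stands on N9. Si1 bears one hydrogen and two methyl groups besides O4. O4 and N9 are the two ends of a chain that runs through C7, C2 and C3, and as drawn O4 and C3 are cis across the C2-C7 double bond. The product is a ketone at C7: C7-O4 rises to a double bond, C2-C7 drops to a single bond, C3-C2 rises to a double bond and N9-C3 drops to a single bond. N9 now bears Si1 beside its cyanomethyl group, and C7 and N9 stand cis across the C3-C2 double bond. Gas phase, electronic energies, barriers from the reactant at its lowest located minimum; the geometries come from B3LYP-D3(BJ)/def2-SVP. From B3LYP/def2-SVP to B3LYP-D3(BJ)/def2-SVP this step's barrier goes from 4.7 kcal/mol to 3.6 kcal/mol: by -1.1 kcal/mol. The 64 steps of its class computed alike show -1.5 kcal/mol in the median for that change, eight of ten between -4.2 kcal/mol and -0.7 kcal/mol: this step lies inside that span. The class's median move, -1.5 kcal/mol, is smaller than the allowance, so it is the allowance that counts; for a next step of this class computed alike, add the class's median to its barrier at B3LYP/def2-SVP and allow 2.7 kcal/mol either way for the barrier at B3LYP-D3(BJ)/def2-SVP: of the steps counted, eight of ten or more bear that out. Left as it stands, this step's 4.7 kcal/mol at B3LYP/def2-SVP lies 1.1 kcal/mol from its barrier at B3LYP-D3(BJ)/def2-SVP; the sum with the median, 3.2 kcal/mol, is 0.4 kcal/mol off, within the allowance. This step is one of the 64 steps counted.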